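`COC(=O)[C@:1]12[C@@H](C=O)C[C@H:9]([CH:5]=[CH:6]1)[O:4][C:8]2=O`

The bonds to watch are C1-C8 and C9-O4 in `COC(=O)[C@:1]12[C@@H](C=O)C[C@H:9]([CH:5]=[CH:6]1)[O:4][C:8]2=O>>COC(=O)[C:1]1=[CH:6][CH:5]=[CH:9]C[C@@H]1C=O.O=[C:8]=[O:4]`. Both break. Read the left side first. A six-membered ring of carbon atoms runs through C1, C6, C5 and C9, and a bridge of C8 and O4 links C1 to C9. C8 carries a carbonyl oxygen as well as O4, so the bridge is a lactone. C1 also bears the ester group, and the ring carbon next to C1 bears the aldehyde group. When C1-C8 and C9-O4 break, the bridge leaves as carbon dioxide and O4-C8 rises to a double bond. In the ring that stays, C1-C6 and C5-C9 each rise to a double bond and C6-C5 drops to a single bond, which gives the diene on the right.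

The step drawn here, read from left to right, is a retro-Diels-Alder loss of carbon dioxide from the bicyclic adduct of a 2-pyrone and an alkene.

How high is the barrier, how far does that number differ from one level to another, and how much energy does the step give back? The saddle point and the minima on both sides were optimised at B3LYP-D3(BJ)/def2-SVP, and every other level here is a single point on those geometries. At the saddle point the shape is s-trans, with the oxygen of the non-reacting carbonyl group on C1 on the side of its bond to C1 away from the forming double bond C1-C6. Unless something else is named, an energy here is an electronic energy at B3LYP-D3(BJ)/def2-SVP in the gas phase, and a barrier is counted from the reactant at its lowest located minimum.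

One level keeps the same method and swaps only the basis set. Set against B3LYP-D3(BJ)/def2-SVP, B3LYP-D3(BJ)/6-31G(d)//B3LYP-D3(BJ)/def2-SVP moves the barrier, counted from the reactant at its lowest located minimum, by 0.2 kcal/mol, which counts as about the same, both in electronic energy in the gas phase. The next single point keeps that basis set and swaps the method. Set against B3LYP-D3(BJ)/def2-SVP, M06-2X/6-31G(d)//B3LYP-D3(BJ)/def2-SVP raises the barrier, counted from the reactant at its lowest located minimum, by 8.5 kcal/mol, both in electronic energy in the gas phase. A third method comes with another basis set. Set against B3LYP-D3(BJ)/def2-SVP, PBE0-D3(BJ)/def2-TZVP//B3LYP-D3(BJ)/def2-SVP raises the barrier, counted from the reactant at its lowest located minimum, by 4.8 kcal/mol, both in electronic energy in the gas phase. The fourth method again has a basis set of its own. Set against B3LYP-D3(BJ)/def2-SVP, ωB97X-D/6-311+G(d,p)//B3LYP-D3(BJ)/def2-SVP raises the barrier, counted from the reactant at its lowest located minimum, by 5.6 kcal/mol, both in electronic energy in the gas phase.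

Now to the height of this saddle point: the barrier in electronic energy above the reactant at its lowest located minimum in the gas phase, always with the saddle point and the minima on both sides as optimised at B3LYP-D3(BJ)/def2-SVP, comes to 28.7 kcal/mol at B3LYP-D3(BJ)/def2-SVP, 28.5 kcal/mol at B3LYP-D3(BJ)/6-31G(d), 27.7 kcal/mol at B3LYP-D3(BJ)/def2-TZVP, 37.2 kcal/mol at M06-2X/6-31G(d), 33.5 kcal/mol at PBE0-D3(BJ)/def2-TZVP and 34.3 kcal/mol at ωB97X-D/6-311+G(d,p).

What remains is the other end of the path. The step has a -11.8 kcal/mol reaction energy between the separate, relaxed molecules of the two sides, in electronic energy at B3LYP-D3(BJ)/def2-SVP in the gas phase. With the basis set swapped, the step has a -11.0 kcal/mol reaction energy between the separate, relaxed molecules of the two sides, in electronic energy at B3LYP-D3(BJ)/6-31G(d)//B3LYP-D3(BJ)/def2-SVP in the gas phase. Another basis set on that same method brings a -18.4 kcal/mol reaction energy between the separate, relaxed molecules of the two sides, in electronic energy at B3LYP-D3(BJ)/def2-TZVP//B3LYP-D3(BJ)/def2-SVP in the gas phase. The other methods come next, opening with a -5.3 kcal/mol reaction energy between the separate, relaxed molecules of the two sides, in electronic energy at M06-2X/6-31G(d)//B3LYP-D3(BJ)/def2-SVP in the gas phase. Then there is a -9.7 kcal/mol reaction energy between the separate, relaxed molecules of the two sides, in electronic energy at PBE0-D3(BJ)/def2-TZVP//B3LYP-D3(BJ)/def2-SVP in the gas phase. The last of the six levels has a -13.0 kcal/mol reaction energy between the separate, relaxed molecules of the two sides, in electronic energy at ωB97X-D/6-311+G(d,p)//B3LYP-D3(BJ)/def2-SVP in the gas phase.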